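How high is the barrier for this reaction, `C[N:4](N[C:1](O)=[CH2:6])[CH3:5]>>C[N-:4]/[NH+]=[C:1](/O)[CH2:6][CH3:5]`, and how much does that number depend on the level of theory?

Let us take it slowly and start with the bonds. C5-N4 breaks, C5-C6 forms, and in the same step C1-C6 drops to a single bond. Now read the drawing. On the left, N4 carries two methyl groups and is joined to a nitrogen that bears one hydrogen. That nitrogen is joined to C1, which carries a hydroxyl group and the methylene end C6. One of the two methyl groups, the one with carbon C5, moves from N4 to C6, so C1 ends up carrying an ethyl group. In the drawn product, C1 has a double bond to the nitrogen next to it, and that nitrogen bears a formal plus charge. N4 keeps one methyl group and bears a formal minus charge. The reactant has no formal charges at all.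

Your question now has a sharper form. The saddle point and the minima on both sides of it were optimised at B3LYP-D3(BJ)/def2-SVP, and every other level here is a single point on those structures. What barrier does each level give on them?

For everything that comes next, the level is B3LYP-D3(BJ)/def2-SVP in the gas phase and the energies are given in electronic energy, unless something else is named; a barrier is counted from the minimum at the reactant end of the path. The transfer of the methyl group from N4 to C6 faces a 72.4 kcal/mol barrier in electronic energy above the minimum at the reactant end of the path at B3LYP-D3(BJ)/def2-SVP in the gas phase. The level with the same basis set comes next by its name, and its single point yields a 73.6 kcal/mol barrier in electronic energy above the minimum at the reactant end of the path at B3LYP/def2-SVP//B3LYP-D3(BJ)/def2-SVP in the gas phase. The remaining single point, on the same structures, yields a 78.1 kcal/mol barrier in electronic energy above the minimum at the reactant end of the path at M06-2X/def2-TZVP//B3LYP-D3(BJ)/def2-SVP in the gas phase.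

Now the two ends of the path. How does the product minimum stand against the reactant minimum? The geometry's own level has a reaction energy in electronic energy between the minima at the two ends of the path at B3LYP-D3(BJ)/def2-SVP in the gas phase that comes to 15.2 kcal/mol. Next in the same order stands a reaction energy in electronic energy between the minima at the two ends of the path at B3LYP/def2-SVP//B3LYP-D3(BJ)/def2-SVP in the gas phase that comes to 14.6 kcal/mol. The remaining single point brings a reaction energy in electronic energy between the minima at the two ends of the path at M06-2X/def2-TZVP//B3LYP-D3(BJ)/def2-SVP in the gas phase that comes to 18.7 kcal/mol.

Finally, the second half of your question: how far does each barrier lie from the one at the geometry's own level? Keep the same order of levels. In electronic energy in the gas phase, the change from B3LYP-D3(BJ)/def2-SVP to B3LYP/def2-SVP//B3LYP-D3(BJ)/def2-SVP raises the barrier, counted from the minimum at the reactant end of the path, by 1.2 kcal/mol. For the remaining level, in electronic energy in the gas phase, the change from B3LYP-D3(BJ)/def2-SVP to M06-2X/def2-TZVP//B3LYP-D3(BJ)/def2-SVP raises the barrier, counted from the minimum at the reactant end of the path, by 5.7 kcal/mol.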